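`C/[C:4](CC#N)=[S+:9]\[O-:5].CC(=O)[C:6]#[CH:8]`

Two bonds have to be made, C4-C8 and O5-C6, in the reaction `C/[C:4](CC#N)=[S+:9]\[O-:5].CC(=O)[C:6]#[CH:8]>>CC(=O)[C:6]1=[CH:8][C@:4](C)(CC#N)[S:9][O:5]1`. As drawn, nothing is broken outright: C4-S9 drops to a single bond and C8-C6 drops to a double bond. As drawn, from left to right, this step is a 1,3-dipolar cycloaddition of a sulfine (a thiocarbonyl oxide) to an alkyne.

In `C/[C:4](CC#N)=[S+:9]\[O-:5]`, C4 carries a methyl group and a cyanomethyl group and is doubly bonded to S9, which bears the positive formal charge, while O5 bears the negative one. In `[CH:8]#[C:6]C(C)=O`, C6 carries the acetyl group and C8 is the terminal alkyne carbon. In `CC(=O)[C:6]1=[CH:8][C@:4](C)(CC#N)[S:9][O:5]1`, C4 is joined to C8, O5 is joined to C6, and S9 remains bonded to C4 and to O5, so a five-membered ring is closed. At the saddle point between these structures the reacting atoms form a ring of five atoms. That saddle point and the minima on both sides were optimised at B3LYP-D3(BJ)/def2-SVP, and every other level discussed below is a single point on those geometries.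

How high is the barrier of this step at each level, and how far does the number differ from one level to another? Throughout, energies are given in electronic energy at B3LYP-D3(BJ)/def2-SVP in the gas phase, unless something else is named, and a barrier is counted from the separated molecules. The optimisation level itself yields a barrier of 10.0 kcal/mol in electronic energy above the separated molecules at B3LYP-D3(BJ)/def2-SVP in the gas phase. A first single point brings a barrier of 9.6 kcal/mol in electronic energy above the separated molecules at PBE0-D3(BJ)/def2-SVP//B3LYP-D3(BJ)/def2-SVP in the gas phase. A second, with a different method and a different basis set, brings a barrier of 13.2 kcal/mol in electronic energy above the separated molecules at M06-2X/6-31G(d)//B3LYP-D3(BJ)/def2-SVP in the gas phase. Changing the basis set of that second single point, the calculation arrives at a barrier of 15.5 kcal/mol in electronic energy above the separated molecules at M06-2X/6-311+G(d,p)//B3LYP-D3(BJ)/def2-SVP in the gas phase.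

Now the whole step, from the two reactants to the ring. The optimisation level assigns it a reaction energy of -65.6 kcal/mol in electronic energy between the separate, relaxed molecules of the two sides at B3LYP-D3(BJ)/def2-SVP in the gas phase. The first single point has a reaction energy of -72.6 kcal/mol in electronic energy between the separate, relaxed molecules of the two sides at PBE0-D3(BJ)/def2-SVP//B3LYP-D3(BJ)/def2-SVP in the gas phase. Next in the series stands a reaction energy of -70.1 kcal/mol in electronic energy between the separate, relaxed molecules of the two sides at M06-2X/6-31G(d)//B3LYP-D3(BJ)/def2-SVP in the gas phase. The last entry is a reaction energy of -63.7 kcal/mol in electronic energy between the separate, relaxed molecules of the two sides at M06-2X/6-311+G(d,p)//B3LYP-D3(BJ)/def2-SVP in the gas phase.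

These numbers describe this one saddle point and offer no ranking of the levels. How far does each single point stand from the optimisation level for the barrier? For the first of them, set against B3LYP-D3(BJ)/def2-SVP, PBE0-D3(BJ)/def2-SVP//B3LYP-D3(BJ)/def2-SVP moves the barrier, counted from the separated molecules, by 0.4 kcal/mol, which counts as about the same, both in electronic energy in the gas phase. For the second, set against B3LYP-D3(BJ)/def2-SVP, M06-2X/6-31G(d)//B3LYP-D3(BJ)/def2-SVP raises the barrier, counted from the separated molecules, by 3.2 kcal/mol, both in electronic energy in the gas phase. For the third, set against B3LYP-D3(BJ)/def2-SVP, M06-2X/6-311+G(d,p)//B3LYP-D3(BJ)/def2-SVP raises the barrier, counted from the separated molecules, by 5.5 kcal/mol, both in electronic energy in the gas phase. Outside that comparison, for steps of this kind ωB97M-V/def2-TZVP puts the reaction energy about 10 kcal/mol higher than M06-2X/6-311+G(d,p) does, which would make it about -54 kcal/mol for this step. ωB97M-V/def2-TZVP also gives this step a barrier of 20.3 kcal/mol.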